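Here is today's case, class, and I want you to read it slowly: `C[Si](C)(C)O[C@H]1C[C@H:9]2[CH:6]=[N:7][C@@H:8]1[N:2]=[N:1]2>>C[Si](C)(C)O[C@H]1C[CH:9]=[CH:6][N:7]=[CH:8]1.[N:1]#[N:2]`. The forecaster thought straight away of the dinitrogen that should leave. As drawn, from left to right, this step is a retro-Diels-Alder loss of dinitrogen from the bicyclic adduct of an azine and an alkene.

What do you see in the structures? C9 and C8 are the two bridgeheads. N1 sits on C9, N2 sits on C8, and N1 and N2 are joined by a double bond. From C9 the ring runs to C6, which carries a double bond to N7, and N7 is joined to C8. The silyloxy group stands on the carbon next to C8, and a methylene joins that carbon to C9. Which bonds must break? C9-N1 and N2-C8. As drawn, C9-C6 rises to a double bond and C8-N7 rises to a double bond. N7-C6 drops to a single bond, and N1-N2 rises to a triple bond.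

Now follow the forecast, which came from the drawing alone. The forecaster reasoned that N7 could push electron density from its lone pair into the loosening bond at C8. The forecaster mistakenly thought that the oxygen on the neighbouring carbon should add mild donor character there, but across that saturated carbon the oxygen withdraws inductively instead. C9 was thought to gain only the developing alkene conjugation. The forecaster expected N2-C8 to stretch further than C9-N1.

How high should the climb be? The forecaster reasoned that the two bonds would have to stretch in concert. That should cost energy, though the nitrogen in the ring should ease it somewhat. And the look of the transition state? The forecaster assumed a strongly exothermic step. It concluded that the transition state should be central.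

Now open the calculation. The saddle point has a single imaginary frequency of 501i cm-1, and the path has a single stage. You need a convention for the energies: unless the sentence names something else, read every energy as electronic energy with zero-point energy at ωB97M-V/def2-TZVP on geometries from B3LYP-D3(BJ)/def2-SVP in the gas phase and every barrier as measured from the reactant at its lowest located minimum. What does the climb come to? One set of structures, the saddle point and the minima on both sides as optimised at B3LYP-D3(BJ)/def2-SVP, gives a barrier in electronic energy with zero-point energy above the reactant at its lowest located minimum in the gas phase of 5.6 kcal/mol at B3LYP-D3(BJ)/def2-SVP, 7.8 kcal/mol at M06-2X/6-311+G(d,p), 8.2 kcal/mol at M06-2X/6-31G(d), 9.3 kcal/mol at PBE0-D3(BJ)/def2-SVP and 8.8 kcal/mol at ωB97M-V/def2-TZVP. The blind forecast of 36.0 kcal/mol for the barrier in electronic energy with zero-point energy above the reactant at its lowest located minimum at ωB97M-V/def2-TZVP//B3LYP-D3(BJ)/def2-SVP in the gas phase came out 27.2 kcal/mol too high. The step as a whole comes to a -39.5 kcal/mol reaction energy between the separate, relaxed molecules of the two sides, in electronic energy with zero-point energy at ωB97M-V/def2-TZVP//B3LYP-D3(BJ)/def2-SVP in the gas phase.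

Next, the geometry, one bond at a time. Take the bond at C9. The optimised structures have C9-N1 measuring 1.52 Å at the reactant end of the path and C9-N1 measuring 1.89 Å at the transition state. The forecast of 2.08 Å for C9-N1 came out 0.19 Å too long. Now turn to the bond at C8, where you find N2-C8 measuring 1.50 Å at the reactant end of the path and N2-C8 measuring 1.76 Å at the transition state. As for this distance, the forecast of 2.28 Å for N2-C8 came out 0.52 Å too long. Compare the pair: C9-N1 at the transition state, 1.89 Å, is longer than N2-C8, 1.76 Å. The forecast that N2-C8 would stretch further than C9-N1 does not hold.

A word on terms: by bond order is meant the Wiberg bond order in the IAO basis, by charge the IAO charge, at B3LYP-D3(BJ)/def2-SVP. The saddle point carries C9-N1 with a bond order of 0.54 at the transition state and N2-C8 with a bond order of 0.61. What about the ring? There you read C9-C6 with a bond order of 1.27, C8-N7 with a bond order of 1.26 and N7-C6 with a bond order of 1.56. The departing pair of nitrogens has N1-N2 with a bond order of 2.34.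

And the charges on those two nitrogens? For N1 the calculation has N1 with a charge of -0.10 e at the reactant end of the path and N1 with a charge of -0.06 e at the transition state. For N2 it has N2 with a charge of -0.11 e at the reactant end of the path and N2 with a charge of -0.06 e at the transition state. Watch the motion across the saddle point as well: C9-N1 makes up 59% of the stretching of the two breaking bonds in the imaginary mode, and N2-C8 makes up 41% of the stretching of the two breaking bonds in the imaginary mode.

How far along is the step at its summit? C9-N1 has covered 42% of the way to its product bond order at the transition state, and N2-C8 has covered 35% of the way to its product bond order. Over the pair, the two breaking bonds have made 38% of their change in bond order on average. The blind forecast that the transition state would be central does not hold: this is an early transition state.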